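`C[C:7]#[CH:9].Fc1ccccc1[S:3][OH:1]`

Of the reacting atoms of the alkyne, C7 carries a methyl group and C9, the terminal carbon, carries one hydrogen. In the sulfenic acid, S3 is bonded to O1 and to a phenyl ring with a fluorine ortho to that attachment, and O1 bears H1. The reaction as drawn is `C[C:7]#[CH:9].Fc1ccccc1[S:3][OH:1]>>C[C:7](=[CH2:9])[S@:3](c1ccccc1F)=[O:1]`. The step drawn here, read from left to right, is a syn addition of a sulfenic acid to an alkyne over five centres, giving the vinyl sulfoxide. Two bonds form and one breaks. The O1-H1 bond breaks, and H1 passes to C9, where C9-H1 forms. C7-S3 is the new bond at the other alkyne carbon. C9-C7, drawn as a triple bond in the alkyne, is drawn as a double bond in the product. C9 there is a methylene end with two hydrogens, the former H1 among them, and C7 bears no hydrogen. S3 is bonded to C7, the fluorinated ring and O1, with a double bond drawn to O1, and the drawing gives S3 a defined configuration. Every structure stays as optimised in the gas phase; a solvent model changes the energy alone; a barrier is counted from the separated molecules; one level serves throughout, B3LYP-D3(BJ)/def2-SVP, and the energies are electronic. For this step a barrier of 6.6 kcal/mol in the gas phase stands beside one of 10.0 kcal/mol in a conductor-like polarizable continuum model of acetonitrile, and the shift is +3.4 kcal/mol. Taking the 338 counted steps of the class together, the barrier shifts by a median of +3.0 kcal/mol, in eight of ten steps by +2.3 kcal/mol to +3.7 kcal/mol; this step belongs to those counted and lies within that span. Where a further step of this class comes in, add 3.0 kcal/mol to the value in the gas phase, and the result estimates that step's barrier in the conductor-like model of acetonitrile, the margin being 0.7 kcal/mol, the farthest that the span runs from its median; that margin is on the change of medium alone. Taking this step as the case, 6.6 kcal/mol plus 3.0 kcal/mol is 9.6 kcal/mol, beside 10.0 kcal/mol computed in the conductor-like model of acetonitrile; the gap, 0.4 kcal/mol, lies inside the margin; with nothing added the gap would be 3.4 kcal/mol.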